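A: Bonds to make and break, as drawn: `C/[N:6]=[C:3](\C1CC1)[N-:1][N+:2]#[C:7]c1cccnc1>>C[n:6]1[c:3](C2CC2)[n:1][n:2][c:7]1-c1cccnc1`. C7-N6 forms and no bond breaks. N1-C3 gains double-bond character and C3-N6 drops to a single bond. C7-N2 is a triple bond in the reactant and a ring bond in the product.

B: What does the product look like?

A: It has a five-membered ring. N6 carries the methyl group, C3 the cyclopropyl group and C7 the pyridyl group. The step drawn here, read from left to right, is a ring closure of an N-imidoyl nitrile imine to a 4H-1,2,4-triazole.

B: What is open, then? How high is the saddle point, and does its height stay one number when the kind of energy, the level or the medium changes?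

A: Start with the convention: unless the sentence names something else, read every energy as electronic energy at ωB97M-V/def2-TZVP on geometries from B3LYP-D3(BJ)/def2-SVP in the gas phase and every barrier as measured from the reactant at its lowest located minimum.

B: So how high is it?

A: The calculation gives a 4.2 kcal/mol barrier in electronic energy above the reactant at its lowest located minimum at ωB97M-V/def2-TZVP//B3LYP-D3(BJ)/def2-SVP in the gas phase.

B: Now the vibrations. What about zero-point energy?

A: This saddle point then has a 3.8 kcal/mol barrier in electronic energy with zero-point energy above the reactant at its lowest located minimum at ωB97M-V/def2-TZVP//B3LYP-D3(BJ)/def2-SVP in the gas phase. For enthalpy, the same saddle point has a 3.3 kcal/mol barrier in enthalpy above the reactant at its lowest located minimum at ωB97M-V/def2-TZVP//B3LYP-D3(BJ)/def2-SVP in the gas phase.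

B: And free energy?

A: Here it carries a 4.3 kcal/mol barrier in free energy (harmonic, 1 atm) above the reactant at its lowest located minimum at ωB97M-V/def2-TZVP//B3LYP-D3(BJ)/def2-SVP in the gas phase. The treatment of low modes gives a 4.4 kcal/mol barrier in free energy (low modes after Grimme, 1 atm) above the reactant at its lowest located minimum at ωB97M-V/def2-TZVP//B3LYP-D3(BJ)/def2-SVP in the gas phase.

B: What about the standard state?

A: The standard state of the free energy of a dissolved species is the fixed reference concentration at which that free energy is counted. On that footing the ring closure has a 4.3 kcal/mol barrier in free energy (harmonic, 1 M) above the reactant at its lowest located minimum at ωB97M-V/def2-TZVP//B3LYP-D3(BJ)/def2-SVP in the gas phase, and the low modes give a 4.4 kcal/mol barrier in free energy (low modes after Grimme, 1 M) above the reactant at its lowest located minimum at ωB97M-V/def2-TZVP//B3LYP-D3(BJ)/def2-SVP in the gas phase.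

B: Same geometries, other levels?

A: With the saddle point and the minima on both sides kept as optimised at B3LYP-D3(BJ)/def2-SVP, the barrier in electronic energy above the reactant at its lowest located minimum in the gas phase comes to 4.2 kcal/mol at B3LYP-D3(BJ)/def2-SVP, 4.8 kcal/mol at B3LYP/6-31G(d), 4.5 kcal/mol at B3LYP-D3(BJ)/def2-TZVP, 4.6 kcal/mol at ωB97X-D/def2-SVP and 4.2 kcal/mol at ωB97M-V/def2-TZVP.

B: Measured against the geometry's own level?

A: Going from B3LYP-D3(BJ)/def2-SVP to B3LYP/6-31G(d)//B3LYP-D3(BJ)/def2-SVP, in electronic energy in the gas phase, moves the barrier, counted from the reactant at its lowest located minimum, by 0.6 kcal/mol: the two values count as about the same. Keeping the functional, going from B3LYP-D3(BJ)/def2-SVP to B3LYP-D3(BJ)/def2-TZVP//B3LYP-D3(BJ)/def2-SVP, in electronic energy in the gas phase, moves the barrier, counted from the reactant at its lowest located minimum, by 0.3 kcal/mol: the two values count as about the same. With a change of functional, going from B3LYP-D3(BJ)/def2-SVP to ωB97X-D/def2-SVP//B3LYP-D3(BJ)/def2-SVP, in electronic energy in the gas phase, moves the barrier, counted from the reactant at its lowest located minimum, by 0.4 kcal/mol: the two values count as about the same.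

B: Last, the medium?

A: Going from the gas phase to a conductor-like polarizable continuum model of acetonitrile at B3LYP-D3(BJ)/def2-SVP, in electronic energy, moves the barrier, counted from the reactant at its lowest located minimum, by 0.7 kcal/mol: the two values count as about the same. Beside that, going from the gas phase to the SMD (solvation model based on density) continuum model of acetonitrile at B3LYP-D3(BJ)/def2-SVP, in electronic energy, moves the barrier, counted from the reactant at its lowest located minimum, by 0.9 kcal/mol: the two values count as about the same. For the second solvent, going from the gas phase to a conductor-like polarizable continuum model of toluene at B3LYP-D3(BJ)/def2-SVP, in electronic energy, moves the barrier, counted from the reactant at its lowest located minimum, by 0.4 kcal/mol: the two values count as about the same, and going from the gas phase to the SMD (solvation model based on density) continuum model of toluene at B3LYP-D3(BJ)/def2-SVP, in electronic energy, moves the barrier, counted from the reactant at its lowest located minimum, by 0.7 kcal/mol: the two values count as about the same.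

B: Where does the step lead?

A: The step has a reaction energy of -54.7 kcal/mol in electronic energy between the minima at the two ends of the path at B3LYP-D3(BJ)/def2-SVP in the gas phase. It shows a reaction energy of -63.9 kcal/mol in electronic energy between the minima at the two ends of the path at ωB97M-V/def2-TZVP//B3LYP-D3(BJ)/def2-SVP in the gas phase.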